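`c1cccc2c1nc(c([C@@H]1N(N=O)[C@H]([C@@H](S(=O)(=O)[C@H]1C(=O)OCC)C(=O)OCC)c1cc3c(n[c:7]1[Cl:6])cccc3)c2)Cl.[n-:8]1cccn1`

The bonds to account for are C7-N8 and C7-Cl6, in the step `c1cccc2c1nc(c([C@@H]1N(N=O)[C@H]([C@@H](S(=O)(=O)[C@H]1C(=O)OCC)C(=O)OCC)c1cc3c(n[c:7]1[Cl:6])cccc3)c2)Cl.[n-:8]1cccn1>>[C@@H]1(C(=O)OCC)S(=O)(=O)[C@H]([C@H](c2cc3ccccc3nc2Cl)N([C@H]1c1[c:7](nc2ccccc2c1)-[n:8]1nccc1)N=O)C(=O)OCC.[Cl-:6]`. C7-N8 forms and C7-Cl6 breaks. The drawing shows an attack of an anionic nucleophile on an aromatic carbon that bears a halogen.

What stands on and next to the reacting atoms? C7 is a ring carbon of a quinoline unit, bonded to the ring nitrogen and to Cl6. The ring carbon next to it carries a saturated ring. That ring is six-membered, built of sulfur, nitrogen and four carbons. It bears two ester groups, two oxygens on the sulfur, a nitroso group on the nitrogen and a second chloroquinoline unit, which is unchanged in the product. N8 carries the negative charge of the pyrazolide as drawn, and its ring neighbour is the other nitrogen.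

What has to be known about the saddle point? How far apart are C7 and N8 there, and how long is C7-Cl6? For C7-Cl6 the substrate has a C7-Cl6 length of 1.74 Å at the reactant end of the path. The optimised saddle point has lengths of 2.00 Å for C7-N8 and 1.82 Å for C7-Cl6 in the transition structure.

How much bond is there at these lengths? Here, bond orders (Wiberg) and charges were computed with GFN2-xTB. The computation finds a bond order of 0.38 for C7-N8 at the transition state and a bond order of 0.86 for C7-Cl6.

Which partner supplies the electrons? In the computed structures, the pyrazolide has given up charge at the transition state, and the substrate has taken up charge at the transition state.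

How high is the saddle point, and where do the products lie? For the energies, counting starts at the partners' complex, in gas-phase free energy (Grimme's treatment of low modes, 1 atm and 298 K), if nothing else is said. Structures and energies come from OrbMol v2 (a neural network potential). In the calculation the step has an 18.6 kcal/mol barrier. On the product side, the computed figure is a -24.6 kcal/mol reaction energy from the first minimum to the last, where the products stay together as one complex. The barrier is that of a single initial conformer. The potential stands in for ωB97M-V in def2-TZVPD. To match DFT on like steps, the energy of the saddle point was lowered by three tenths of a kcal/mol.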